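`FC(F)(F)[C:6]#[N+:2][O-:5].CS[CH:1]=[CH2:9]`

Two bonds have to be made: C6-C9 forms and O5-C1 forms. No bond is broken outright. The partners are `FC(F)(F)[C:6]#[N+:2][O-:5]`, in which C6 carries the trifluoromethyl group and is joined through N2 to the formally negative O5, and `CS[CH:1]=[CH2:9]`, in which C1 bears the methylsulfanyl group and C9 is the methylene end. In the drawn structures the triple bond C6-N2 drops to a double bond and the double bond C9-C1 drops to a single bond. The product `CS[C@@H:1]1[O:5][N:2]=[C:6](C(F)(F)F)[CH2:9]1` is a ring of five atoms, with the sulfur substituent on the carbon next to oxygen and the trifluoromethyl group on the carbon doubly bonded to nitrogen. At the saddle point the reacting atoms C6, N2, O5, C1 and C9 form a ring of five atoms. The saddle point and the minima on both sides were optimised at B3LYP-D3(BJ)/def2-SVP in the gas phase, and every other level enters as a single point on those geometries.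

How high is the barrier of this step, and how does the number depend on the level that is named with it? As a convention, what follows is electronic energy at B3LYP-D3(BJ)/def2-SVP in the gas phase wherever nothing else is named, with each barrier counted from the separated molecules.

The shifts are taken one level after another, beginning with the change of basis set alone. In the calculation, going from B3LYP-D3(BJ)/def2-SVP to B3LYP-D3(BJ)/def2-TZVP//B3LYP-D3(BJ)/def2-SVP, in electronic energy in the gas phase, raises the barrier, counted from the separated molecules, by 2.3 kcal/mol. Next come the two levels that carry the name of a second functional. With one of its basis sets, going from B3LYP-D3(BJ)/def2-SVP to M06-2X/6-31G(d)//B3LYP-D3(BJ)/def2-SVP, in electronic energy in the gas phase, raises the barrier, counted from the separated molecules, by 3.8 kcal/mol. With the other, going from B3LYP-D3(BJ)/def2-SVP to M06-2X/6-311+G(d,p)//B3LYP-D3(BJ)/def2-SVP, in electronic energy in the gas phase, raises the barrier, counted from the separated molecules, by 4.3 kcal/mol. Two levels remain. For one of them, going from B3LYP-D3(BJ)/def2-SVP to ωB97X-D/6-311+G(d,p)//B3LYP-D3(BJ)/def2-SVP, in electronic energy in the gas phase, raises the barrier, counted from the separated molecules, by 4.9 kcal/mol. For the other, going from B3LYP-D3(BJ)/def2-SVP to ωB97M-V/def2-TZVP//B3LYP-D3(BJ)/def2-SVP, in electronic energy in the gas phase, raises the barrier, counted from the separated molecules, by 5.9 kcal/mol.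

What, then, are the barriers themselves? The geometry's own level yields a barrier in electronic energy above the separated molecules at B3LYP-D3(BJ)/def2-SVP in the gas phase that comes to 2.2 kcal/mol. The single point that keeps its functional has a barrier in electronic energy above the separated molecules at B3LYP-D3(BJ)/def2-TZVP//B3LYP-D3(BJ)/def2-SVP in the gas phase that comes to 4.4 kcal/mol. The next single point returns a barrier in electronic energy above the separated molecules at M06-2X/6-31G(d)//B3LYP-D3(BJ)/def2-SVP in the gas phase that comes to 6.0 kcal/mol. Its companion returns a barrier in electronic energy above the separated molecules at M06-2X/6-311+G(d,p)//B3LYP-D3(BJ)/def2-SVP in the gas phase that comes to 6.5 kcal/mol. The fifth value is a barrier in electronic energy above the separated molecules at ωB97X-D/6-311+G(d,p)//B3LYP-D3(BJ)/def2-SVP in the gas phase that comes to 7.0 kcal/mol. The sixth is a barrier in electronic energy above the separated molecules at ωB97M-V/def2-TZVP//B3LYP-D3(BJ)/def2-SVP in the gas phase that comes to 8.0 kcal/mol.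

What is the reaction energy of the ring closure at each of these levels? The optimisation level has a reaction energy of -50.7 kcal/mol in electronic energy between the separate, relaxed molecules of the two sides at B3LYP-D3(BJ)/def2-SVP in the gas phase. The same sequence of single points continues with a reaction energy of -46.4 kcal/mol in electronic energy between the separate, relaxed molecules of the two sides at B3LYP-D3(BJ)/def2-TZVP//B3LYP-D3(BJ)/def2-SVP in the gas phase. Then comes a reaction energy of -62.6 kcal/mol in electronic energy between the separate, relaxed molecules of the two sides at M06-2X/6-31G(d)//B3LYP-D3(BJ)/def2-SVP in the gas phase. Beside it stands a reaction energy of -59.0 kcal/mol in electronic energy between the separate, relaxed molecules of the two sides at M06-2X/6-311+G(d,p)//B3LYP-D3(BJ)/def2-SVP in the gas phase. The fifth entry is a reaction energy of -55.9 kcal/mol in electronic energy between the separate, relaxed molecules of the two sides at ωB97X-D/6-311+G(d,p)//B3LYP-D3(BJ)/def2-SVP in the gas phase. The series closes with a reaction energy of -57.8 kcal/mol in electronic energy between the separate, relaxed molecules of the two sides at ωB97M-V/def2-TZVP//B3LYP-D3(BJ)/def2-SVP in the gas phase.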